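`[cH:9]1c(NS(c2ccc(cc2)C)(=O)=O)cc[c:8]([NH2:3])[c:2]1-[c:7]1[cH:1]ccc[c:10]1[OH:6]`

The molecule holds a tolyl ring, joined through a sulfonamide link to a central benzene ring, and that central ring is bonded directly to a phenol ring. The sulfonamide nitrogen sits on the central ring at the carbon next to C9. `[cH:9]1c(NS(c2ccc(cc2)C)(=O)=O)cc[c:8]([NH2:3])[c:2]1-[c:7]1[cH:1]ccc[c:10]1[OH:6]` The moving part is C2-C7, which joins the central ring to the phenol ring. The step is the passage of two linked aromatic rings through a common plane. Next to the axis, C10 bears a hydroxy group, C1 bears a hydrogen, C8 bears an amino group and C9 bears a hydrogen. The geometries and energies were obtained with OrbMol v2, a neural network potential. The tolyl ring and the sulfonamide link carry no labels in the drawing, and the account here follows the named atoms.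

The forecaster first took the hydroxyl hydrogen to reach across and donate a hydrogen bond to the amino nitrogen, as the two groups sat on the same side of the molecule. That contact, helped by a gentle pull from conjugation, was thought to hold the rings somewhat short of perpendicular at the start. The forecaster then judged the flat form to be the anti arrangement, in which the amino group pressed against H1 and the hydroxyl pressed against H9, each clash setting a small substituent against a hydrogen. Both clashes were expected to be partly relieved by bending ring bonds and widening angles, with the hydroxyl turning its hydrogen away and the amino group pyramidalising. The forecaster also reasoned that reaching this form broke the internal hydrogen bond, as the groups ended up on opposite sides, and added that cost to the clashes. A little conjugation gain at planarity was set against the total, and the distant sulfonamide and tolyl portion was given almost no part in the forecaster's estimate. On that sum, the forecaster committed to a single figure for the barrier.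

The calculation then replaced this reasoning with a computed path. The potential aims to copy ωB97M-V in def2-TZVPD. The twist about C2-C7 goes from about 55° in the starting form to 8° at the top of the barrier and to about 65° in the final form. The guess for the twist at the start, 58°, lay about 3° too wide. At the top of the barrier C8 faces C1 and C9 faces C10. The dihedral angle C8-C2-C7-C10 measures 173° at the top of the barrier. The contacts at that point divide between the edges of the axis. At the top of the barrier, where C8 meets C1, H3···H1 is down to 1.80 Å. On the edge where C9 faces C10, the closest contact at the top of the barrier is H9···O6 at 1.94 Å. The bond itself and the angle beside it complete the geometric account. In the starting form C2-C7 is 1.49 Å, at the top of the barrier 1.51 Å, in the final form 1.49 Å. At the top of the barrier the angle C2-C7-C10 comes to 124°; it is 121° in the starting form and 122° in the final form. The energies follow. Counting starts at the starting minimum, with gas-phase electronic energy. This step carries a 13.3 kcal/mol barrier. The path started from one starting conformer. The guess of 12.0 kcal/mol for the barrier was 1.3 kcal/mol too low. The end lies at 0.4 kcal/mol against the start, which counts as level. Only this passage was computed, not the one that brings C8 past C10.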